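`C/[N:8]=[N+:3](\C)[N-:9]c1ccc(F)cc1.[CH:5]#[CH:2]>>C[N:8]1[N:3](C)[N:9](c2ccc(F)cc2)[CH:2]=[CH:5]1`

`C/[N:8]=[N+:3](\C)[N-:9]C(=O)C(F)(F)F.[CH:5]#[CH:2]>>C[N:8]1[N:3](C)[N:9](C(=O)C(F)(F)F)[CH:2]=[CH:5]1`

One class holds both reactions shown: taken from left to right as drawn, either one is a 1,3-dipolar cycloaddition of an azimine to an alkyne.

The 4-fluorophenyl member and the trifluoroacetyl member have the same alkyne on the left-hand side, with a triple bond between C5 and C2, and the same chain of three nitrogen atoms in the azimine. In that chain N8, which bears a methyl group, is double-bonded to N3, which bears a methyl group and a formal positive charge, and N3 is singly bonded to N9, which bears a formal negative charge. On the right-hand side of each stands one molecule with a ring of five atoms, in the sequence N8, N3, N9, C2, C5. Two bonds form, N8-C5 and N9-C2. N8-N3 drops to a single bond, C5-C2 is a double bond on the right-hand side where the left-hand side has a triple bond, and the formal charges on N3 and N9 are gone. The one group that is changed sits directly on N9, an atom whose bonds change, on the left-hand and the right-hand side alike. It is a 4-fluorophenyl group, bonded through a ring carbon, in the 4-fluorophenyl member, and a trifluoroacetyl group, bonded through its carbonyl carbon, in the trifluoroacetyl member.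

Either member's reaction energy is a difference between the separate, relaxed molecules of the two sides: right-hand side less left-hand side; lower means more negative or less positive, and a lower member is named only where the two differ by more than 1.0 kcal/mol; at neither level is a structure relaxed again: reactants and products stand as optimised at B3LYP-D3(BJ)/def2-SVP; only the level changes; the reaction energies stay electronic and in the gas phase.

At B3LYP-D3(BJ)/def2-SVP the reaction energy of the 4-fluorophenyl member is -56.1 kcal/mol and that of the trifluoroacetyl member -64.6 kcal/mol; the two differ by 8.5 kcal/mol, with the trifluoroacetyl member the lower.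

For the reaction energy at B3LYP-D3(BJ)/def2-TZVP the calculation returns -48.5 kcal/mol for the 4-fluorophenyl member and -55.1 kcal/mol for the trifluoroacetyl member; the trifluoroacetyl member's reaction energy is the lower of the two, by 6.6 kcal/mol.

The trifluoroacetyl member's reaction energy less the 4-fluorophenyl member's equals the energy of an exchange on paper, in which the trifluoroacetyl member's reaction runs forwards and the 4-fluorophenyl member's backwards.

From B3LYP-D3(BJ)/def2-SVP to B3LYP-D3(BJ)/def2-TZVP, +7.6 kcal/mol is the shift of the 4-fluorophenyl member's reaction energy and +9.5 kcal/mol that of the trifluoroacetyl member's; with its sign, the difference is -8.5 kcal/mol before and -6.6 kcal/mol after the change, 1.9 kcal/mol apart.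

From 390 reactions of this class 590 pairs were formed and counted: this change of level shifts a reaction energy by 9.5 kcal/mol and the difference within a pair by 1.1 kcal/mol, median sizes; in eight pairs out of ten the difference changes by at most 1.8 kcal/mol; a lower member can be named at B3LYP-D3(BJ)/def2-SVP in 463 pairs: at B3LYP-D3(BJ)/def2-TZVP the same member is lower in 425, the other in none, and the call is too close in 38; the pairs counted for the class include this pair.

Given a further pair from this class, the difference at B3LYP-D3(BJ)/def2-SVP is kept as the estimate at B3LYP-D3(BJ)/def2-TZVP, with 1.8 kcal/mol either way covering eight cases out of ten; the lower member stays the lower in 425 of 463 pairs that can be ranked; one reaction energy alone shifts by 9.5 kcal/mol in the median, at least double the 1.1 kcal/mol of a difference; whether either level is right in itself, these counts do not say.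

Carried over unchanged, this pair's difference would be off by 1.9 kcal/mol, outside the 1.8 kcal/mol allowed; the trifluoroacetyl member stays the lower member, at B3LYP-D3(BJ)/def2-SVP and at B3LYP-D3(BJ)/def2-TZVP.

How often such an estimate holds was counted on some computed cases of the class; for further cases it may hold less often.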